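Question: how high is the barrier of the cycloaddition `[CH:2]#[N+:5][NH-:6].C[C:9](C)=[CH2:8]>>C[C:9]1(C)[CH:2]=[N:5][NH:6][CH2:8]1`, and how does the number depend on the level at which it is evaluated?

At the saddle point the reacting atoms C2, N5, N6, C8 and C9 form a ring of five atoms. Three of them come from `[CH:2]#[N+:5][NH-:6]`, a chain whose ends are the carbon C2 and the nitrogen N6, with the formally positive N5 between them and the formal negative charge on N6. The other two come from `C[C:9](C)=[CH2:8]`, where C9 carries both methyl groups and C8 is the methylene end. Two bonds form: C2-C9 is a new bond between two carbon atoms, and N6-C8 is a new bond from nitrogen to the methylene carbon. As drawn, the triple bond C2-N5 becomes the double bond of the product, and C9-C8 drops to a single bond. The product `C[C:9]1(C)[CH:2]=[N:5][NH:6][CH2:8]1` keeps the hydrogen on N6 and has the two methyl groups on the ring carbon next to C2.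

The structures tell which bonds change. They leave open what the change costs and what it returns. How high does the saddle point lie above the two molecules? What does each of the other levels make of the same step? Before any energy, the convention: barriers are counted from the separated molecules; unless something else is named they are given in electronic energy, in the gas phase, at B3LYP-D3(BJ)/def2-SVP. The saddle point and the minima on both sides were optimised at that level, and every other level is a single point on those geometries.

For the geometry's own level the calculation finds an 8.5 kcal/mol barrier in electronic energy above the separated molecules at B3LYP-D3(BJ)/def2-SVP in the gas phase. The step comes with a reaction energy of -60.1 kcal/mol in electronic energy between the separate, relaxed molecules of the two sides at B3LYP-D3(BJ)/def2-SVP in the gas phase.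

What is the share of the dispersion term? With the term left out, the result is a 14.4 kcal/mol barrier in electronic energy above the separated molecules at B3LYP/def2-SVP//B3LYP-D3(BJ)/def2-SVP in the gas phase. Put as a shift, at B3LYP-D3(BJ)/def2-SVP, in electronic energy, the D3(BJ) dispersion term lowers the barrier, counted from the separated molecules, by 5.9 kcal/mol.

Next, in the same basis set and again with the dispersion term, stands an 8.0 kcal/mol barrier in electronic energy above the separated molecules at PBE0-D3(BJ)/def2-SVP//B3LYP-D3(BJ)/def2-SVP in the gas phase. Here, set against B3LYP-D3(BJ)/def2-SVP, PBE0-D3(BJ)/def2-SVP//B3LYP-D3(BJ)/def2-SVP moves the barrier, counted from the separated molecules, by 0.5 kcal/mol, which counts as about the same, both in electronic energy in the gas phase. The reaction energy of this level is a reaction energy of -69.2 kcal/mol in electronic energy between the separate, relaxed molecules of the two sides at PBE0-D3(BJ)/def2-SVP//B3LYP-D3(BJ)/def2-SVP in the gas phase.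

Three levels in the other basis set remain. One of them yields a 13.0 kcal/mol barrier in electronic energy above the separated molecules at M06-2X/def2-TZVP//B3LYP-D3(BJ)/def2-SVP in the gas phase. For it, set against B3LYP-D3(BJ)/def2-SVP, M06-2X/def2-TZVP//B3LYP-D3(BJ)/def2-SVP raises the barrier, counted from the separated molecules, by 4.6 kcal/mol, both in electronic energy in the gas phase. Then come the two range-separated levels. For one of them, set against B3LYP-D3(BJ)/def2-SVP, ωB97X-D/def2-TZVP//B3LYP-D3(BJ)/def2-SVP raises the barrier, counted from the separated molecules, by 5.1 kcal/mol, both in electronic energy in the gas phase. For the other, set against B3LYP-D3(BJ)/def2-SVP, ωB97M-V/def2-TZVP//B3LYP-D3(BJ)/def2-SVP raises the barrier, counted from the separated molecules, by 3.3 kcal/mol, both in electronic energy in the gas phase.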